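`O=[N+]([O-])/[CH:3]=[CH:1]/[CH2:6][SiH3:7]>>O=[N+]([O-])[C@H:3]([CH:1]=[CH2:6])[SiH3:7]`

`FC(F)(F)c1ccc(/[CH:3]=[CH:1]/[CH2:6][SiH3:7])cc1>>FC(F)(F)c1ccc([C@@H:3]([CH:1]=[CH2:6])[SiH3:7])cc1`

Read from left to right, both reactions drawn here are of one class: each is a 1,3-silyl shift of an allylsilane.

The nitro member and the 4-(trifluoromethyl)phenyl member share one reacting skeleton: a chain of three carbons, C3, C1 and C6, with a double bond between C3 and C1 and a silyl group bearing three hydrogens on the methylene carbon C6. In both reactions, Si7-C3 forms and Si7-C6 breaks. In the same step, C1-C3 drops to a single bond and C6-C1 rises to a double bond. The one group that differs stands on C3, the atom that gains the bond to silicon. In the nitro member it is the nitro group, attached through its nitrogen, which carries a formal positive charge and is joined to one doubly bonded oxygen and one negatively charged oxygen. In the 4-(trifluoromethyl)phenyl member it is a benzene ring, attached through one ring carbon, with the trifluoromethyl group para to that attachment. Each product keeps this group on C3, which now also bears the silyl group, one hydrogen and a vinyl group made up of C1 and C6. C3 is a stereocentre in each product, and each product is drawn as one enantiomer.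

Both media use one set of geometries, optimised in the gas phase; no lower barrier is named where the two lie within 1.0 kcal/mol; either member's barrier starts from the reactant at its lowest located minimum; the barriers are given in electronic energy, all of them at B3LYP-D3(BJ)/def2-SVP. The nitro member comes to a barrier of 44.5 kcal/mol in the gas phase, the 4-(trifluoromethyl)phenyl member to one of 47.5 kcal/mol: the nitro member has the lower barrier, by 3.0 kcal/mol. In a conductor-like polarizable continuum model of toluene the calculation gives 43.3 kcal/mol for the nitro member and 46.9 kcal/mol for the 4-(trifluoromethyl)phenyl member; between the two lies a gap of 3.6 kcal/mol, the nitro member being the lower. The barriers move by -1.2 kcal/mol for the nitro member and by -0.6 kcal/mol for the 4-(trifluoromethyl)phenyl member between the gas phase and the conductor-like model of toluene; with its sign, as the 4-(trifluoromethyl)phenyl member's barrier less the nitro member's, the gap reads +3.0 kcal/mol and then +3.6 kcal/mol: a move of 0.6 kcal/mol. Over 245 counted pairs, made of 186 reactions of this class, a barrier's move has a median size of 0.6 kcal/mol, a gap's move one of 0.2 kcal/mol, and eight of ten gaps move by no more than 0.5 kcal/mol; of the 158 pairs whose gap is called in the gas phase, the order in the conductor-like model of toluene is the same in 154, the reverse in none and too close to call in 4; this pair is one of those counted. Should a further pair of this class come up, take the gap in the gas phase as the estimate of the gap in the conductor-like model of toluene, usually to within 0.5 kcal/mol; against a gap's 0.2 kcal/mol, a barrier's own median move is 0.6 kcal/mol: twice as much or more; the 0.5 kcal/mol comes from the spread of the gaps' moves and says nothing of the error of the continuum model. This pair's gap moves by 0.6 kcal/mol, beyond the allowance of 0.5 kcal/mol; the nitro member has the lower barrier in the gas phase and in the conductor-like model of toluene alike: the order holds.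

How often such an estimate holds was counted on some computed cases of the class; for further cases it may hold less often.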